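`C1CCC(C[C@:9]2([Cl:6])[N:8]=[N:7]2)C1`

C9-N8 and C9-N7 are the bonds to break in `C1CCC(C[C@:9]2([Cl:6])[N:8]=[N:7]2)C1>>C1CCC(C[C:9][Cl:6])C1.[N:8]#[N:7]`, and no atom pair gets a new bond. As drawn, from left to right, this step is a loss of dinitrogen from a diazirine to a carbene.

The reactant is `[Cl:6][C:9]1(CC2CCCC2)[N:8]=[N:7]1`, one molecule on the left against two on the right. Its reacting ring is the three-membered one of C9, N8 and N7. N8 and N7 are joined by a double bond inside that ring, and each of them is singly bonded to C9. C9 is the ring's sole carbon and has four neighbours: N8, N7, Cl6 and a methylene carbon. It carries no hydrogen. Cl6 is the one halogen in the molecule. Beyond the methylene comes a saturated cyclopentane ring of five carbons, attached through one of its ring carbons. That ring and the methylene link carry no labels, and the drawing changes none of their bonds. No atom in the drawn reactant has a formal charge.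

Breaking C9-N8 and C9-N7 opens the three-membered ring at both of its carbon-nitrogen bonds, and the two nitrogens leave as one unit, with N8 still bonded to N7. That unit is `[N:8]#[N:7]`, drawn with a triple bond between N8 and N7 and bonded to no carbon. The other product is `[Cl:6][C:9]CC1CCCC1`, in which C9 now bears two neighbours, Cl6 and the methylene carbon, and no nitrogen.

Counted from the reactant at its lowest located minimum: electronic energies, gas phase, geometries from B3LYP-D3(BJ)/def2-SVP throughout. At M06-2X/def2-TZVP this step's barrier is 38.3 kcal/mol, at ωB97M-V/def2-TZVP 36.1 kcal/mol: a move by -2.2 kcal/mol. Eight of ten of the 56 steps of its class computed alike show a move between -2.4 kcal/mol and -1.8 kcal/mol, with a median of -2.1 kcal/mol: this step lies inside that span. The barrier at M06-2X/def2-TZVP with the class's median added came within 0.3 kcal/mol of the barrier at ωB97M-V/def2-TZVP in eight of ten or more of these steps: allow for as much on a next step of the class. For this step the sum is 36.2 kcal/mol and the barrier at ωB97M-V/def2-TZVP 36.1 kcal/mol: 0.1 kcal/mol apart, within the allowance; taken as it is, the barrier at M06-2X/def2-TZVP misses that at ωB97M-V/def2-TZVP by 2.2 kcal/mol; this step is itself among the 56 steps counted.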